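How far along its path does the saddle point of the step `C[Si](C)(C)[N:3]=[N+:5]=[N-:1].C/[CH:2]=[CH:6]/[N+](=O)[O-]>>C[Si](C)(C)[N:3]1[N:5]=[N:1][C@H:2](C)[C@H:6]1[N+](=O)[O-]` lie, and where does that place the step among its like?

Two new bonds have to be made, N3-C6 and N1-C2. Of the bonds already present, N3-N5 drops to a single bond and C6-C2 drops to a single bond. The step drawn here, read from left to right, is a 1,3-dipolar cycloaddition of an azide to an alkene.

The azide, `C[Si](C)(C)[N:3]=[N+:5]=[N-:1]`, is a chain of three nitrogen atoms, N3, N5 and N1, with a trimethylsilyl group on N3. As drawn, N3-N5 and N5-N1 are both double bonds, N5 has a formal positive charge and N1 a formal negative one. The alkene, `C/[CH:2]=[CH:6]/[N+](=O)[O-]`, is a nitroalkene of three carbon atoms, with C6-C2 as its double bond. C2 carries a methyl group and one hydrogen, C6 carries a nitro group and one hydrogen, and the methyl and nitro groups are drawn trans across the double bond. Each of these substituents therefore sits directly on a reacting atom: the silyl group on N3, the nitro group on C6, the methyl group on C2. N5 and N1 bear no substituent.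

The new bond N3-C6 joins the silyl-bearing nitrogen to the nitro-bearing carbon, and the new bond N1-C2 joins the unsubstituted end of the azide to the methyl-bearing carbon. At the saddle point, the reacting atoms N3, N5, N1, C2 and C6 form a ring of five atoms.

The product, `C[C@H:2]1[N:1]=[N:5][N:3]([Si](C)(C)C)[C@@H:6]1[N+](=O)[O-]`, is a triazoline. Its ring runs N3, N5, N1, C2, C6 and back to N3, five ring atoms as drawn, and N5-N1 is the ring's one double bond. N3 is a neutral nitrogen with three single bonds, to silicon, N5 and C6, and the two formal charges of the azide are gone. The silyl group stays on N3, the nitro group on C6 and the methyl group on C2. C2 and C6 are stereocentres in the product as drawn.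

Energies are electronic, at B3LYP-D3(BJ)/def2-SVP in the gas phase, counted from the complex of the two partners; how far a bond has come means the share made of its change in Wiberg bond order between the path's two ends. This step's barrier is 23.6 kcal/mol and its reaction energy -12.8 kcal/mol. The saddle point has N3-C6 at 2.09 Å (bond order 0.37) and N1-C2 at 1.98 Å (bond order 0.47). At the saddle point the two forming bonds have come 41% of their way on the mean; its class, 434 steps computed alike, has a median of 35%, with eight of ten from 26% to 39%: this step lies over the upper end of that span. Cut in two at their median reaction energy, -21.0 kcal/mol, these steps part so: the more downhill half has its saddle points at a median of 34%, the other half at 37%: in this class the bonds have come less far at the saddle points of the more downhill steps; this step is of the less downhill half. Its class beside two others computed alike, in the order of their median reaction energies; each gives that median and the median of how far the bonds have come at the saddle points: a 1,3-dipolar cycloaddition of an azimine to an alkyne, 158 steps: -51.5 kcal/mol, 30%; this step's class, 434 steps: -21.0 kcal/mol, 35%; a 1,3-dipolar cycloaddition of nitrous oxide to an alkene, 71 steps: +0.9 kcal/mol, 42%. A next step of this step's class has 9 points to allow for around the class's median: eight of ten or more of its steps keep within that; less far the more downhill that next step is. At the more reliable ωB97M-V/def2-TZVP the median reaction energy for the 1,3-dipolar cycloaddition of nitrous oxide to an alkene would be about -5 kcal/mol in place of +0.9 kcal/mol, so over half of the steps counted for it are downhill, not uphill.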